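How high is the barrier for `o1c(C2CCNCC2)c(Cc2cc3c(cc2)cccc3)c([O-:9])n1.c1cc([CH2:1][Br:7])ccc1F>>C1CNCCC1c1c(c([O:9][CH2:1]c2ccc(F)cc2)no1)Cc1cc2c(cccc2)cc1.[Br-:7]`, and how long are the two changing bonds at its transition state?

On seeing these structures, the forecaster pictured O9 attacking C1 from the back and bromide leaving in one step. What happens here is a displacement of halide from an alkyl halide by an aryloxide.

Let us look patiently at what is drawn. The substrate is built on a five-membered ring with one nitrogen and one oxygen in it. O9 is bonded to that ring and bears the formal negative charge. In the fluorobenzyl bromide, C1 is a methylene carbon joined to a benzene ring and to Br7. Fluorine stands on the same benzene ring. Two bonds change: O9-C1 forms and C1-Br7 breaks.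

Take the height of the barrier next. The forecaster reasoned that sharing its charge with the ring nitrogen and the conjugated ring would make O9 a weak nucleophile. That should raise the barrier above what a localised oxygen anion would need. The forecaster argued that the benzylic carbon and a good leaving group would pull the other way.

Now the two bonds. The forecaster expected C1-Br7 to be clearly stretched at the saddle point. It expected O9-C1 to remain long compared with the product. It reasoned that a nucleophile of this kind would need a fairly close approach before bromide was expelled.

Now for the calculation, one item at a time. The neural network potential OrbMol v2 produced both geometries and energies. For everything below, energies are gas-phase electronic energy, measured from the two partners' complex, save where noted.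

The height comes out as a barrier of 11.9 kcal/mol. The blind forecast of 11.0 kcal/mol for the barrier turned out 0.9 kcal/mol too low. The path was traced from one starting conformer.

What does the saddle point look like? GFN2-xTB provided both the charges and the Wiberg bond orders. In the calculation, the substrate has given up charge at the transition state, and the fluorobenzyl bromide has taken up charge at the transition state. Across the two changing bonds, the calculation assigns a bond order of 0.28 for O9-C1 at the saddle and a bond order of 0.48 for C1-Br7.

Next, the bond that breaks. The optimised structures have C1-Br7 at 1.99 Å at the path's start, against C1-Br7 measuring 2.47 Å at the transition state. The forecast of 2.38 Å for C1-Br7 turned out 0.09 Å too short.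

Then the bond that forms. The optimised geometries give O9-C1 at 1.44 Å at the product end of the path, set beside O9-C1 at 2.08 Å in the transition state. The forecast of 2.02 Å for O9-C1 turned out 0.06 Å too short. The potential mimics ωB97M-V/def2-TZVPD.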